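Four bonds change in `C=[CH:4][C:9](N)=O.N[OH:2]>>N[O:2][C:9](N)=O.C=[CH2:4]`. C9-O2 and C4-H2 are the new bonds that form, while O2-H2 and C9-C4 are the old bonds that break. The four reacting atoms close a ring of four atoms at the saddle point.

What sits around these atoms? In `C=[CH:4][C:9](N)=O`, C9 is the carbonyl carbon of an amide, bonded to the vinyl carbon C4, to an amino group and to the carbonyl oxygen. In `N[OH:2]`, O2 carries H2 and an amino nitrogen. In the products, O2 holds the place on C9 that C4 held, giving `N[O:2][C:9](N)=O`, and C4 holds the former H2 in `C=[CH2:4]`.

The energies are electronic energies at B3LYP-D3/TZVP in the gas phase, each side as the set optimised it, each molecule on its own: the energies and the saddle point come from the RGD1 data set, which assigned the saddle point to this reaction with a trained classifier and reports no path followed from it at a DFT level. Ours are the bond orders (Wiberg, IAO basis) and the IAO charges, at B3LYP-D3(BJ)/def2-SVP on the set's geometries.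

How long are the four bonds in the ring? The optimised saddle point has C4-H2 at 1.25 Å and C9-O2 at 2.10 Å and O2-H2 at 1.38 Å and C9-C4 at 2.01 Å at the transition state.

How much bonding do these distances carry? For the two new bonds, the bond order of C4-H2 at the transition state, 0.53, is larger than that of C9-O2, 0.28. For the two old bonds, the bond order of C9-C4 at the transition state, 0.36, is larger than that of O2-H2, 0.28.

How far has each bond come, counted as a share of its own change? On the new bonds: C4-H2 has made 56% of its change in bond order at the transition state, and C9-O2 has made 29% of its change in bond order. On the old bonds: O2-H2 has made 68% of its change in bond order, and C9-C4 has made 64% of its change in bond order.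

Which bond stands back against the others? At the transition state, C4-H2 is further along than C9-O2. Among the rest, O2-H2 is further along than C9-O2 at the transition state, and C9-C4 is further along than C9-O2 at the transition state. For the pair of old bonds, at the transition state, O2-H2 and C9-C4 are about equally far along.

How evenly do the four changes run? The bond orders give a synchronicity of 0.84 at the transition state.

Which side does the saddle point look like? On average the four forming and breaking bonds stand at 54% of their change in bond order at the transition state, and this is a central transition state.

How high is the climb? The calculation finds a barrier of 68.3 kcal/mol above the separate reactants.

How do the two sides compare? The computed energies give a reaction energy that comes to -3.1 kcal/mol.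

And the way back? The back reaction has a reverse barrier above the separate products that comes to 71.4 kcal/mol.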